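I read the drawing first: `CS[C:6](=[S:9])[O:2][CH2:5]/[CH:4]=[CH:3]/c1cccc([N+](=O)[O-])c1>>CS[C:6]([S:9][C@H:3](c1cccc([N+](=O)[O-])c1)[CH:4]=[CH2:5])=[O:2]`. C6 carries three things: S9 through a double bond, O2 through a single bond, and a methylthio group. O2 sits on C5, a methylene carbon. C5 is joined to C4, and C4 is double-bonded to C3. C3 carries a hydrogen and a benzene ring, and that ring has a nitro group meta to the chain. In the product, C3 holds the same ring, with S9 now attached to it, and C4 ends in the methylene carbon C5.

So S9-C3 forms and O2-C5 breaks. C6-O2 rises to a double bond. S9-C6 drops to a single bond. C5-C4 rises to a double bond. C4-C3 drops to a single bond.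

The step drawn here, read from left to right, is a [3,3] rearrangement of an O-allylic thiono compound to the S-allylic thiolo compound, drawn as one step.

The saddle point and the minima on both sides were optimised at B3LYP-D3(BJ)/def2-SVP. Every other level is a single point on those geometries. At the saddle point the reacting atoms form a ring of six atoms, a chair.

Two questions are open for me. How far does each other level stand from the geometry's own level? And how high is the barrier at each one?

I fix the terms before any number. Unless something else is named, an energy here is an electronic energy at B3LYP-D3(BJ)/def2-SVP in the gas phase and a barrier is counted from the reactant at its lowest located minimum.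

I take the shifts now, one level at a time. I begin with the level whose name differs by the dispersion term alone. From B3LYP-D3(BJ)/def2-SVP to B3LYP/def2-SVP//B3LYP-D3(BJ)/def2-SVP the barrier, counted from the reactant at its lowest located minimum, rises by 5.7 kcal/mol; both barriers are in electronic energy in the gas phase.

Now I keep the name of the functional and change the basis set. From B3LYP-D3(BJ)/def2-SVP to B3LYP-D3(BJ)/def2-TZVP//B3LYP-D3(BJ)/def2-SVP the barrier, counted from the reactant at its lowest located minimum, falls by 1.7 kcal/mol; both barriers are in electronic energy in the gas phase.

Next I change the functional and the basis set at once. From B3LYP-D3(BJ)/def2-SVP to M06-2X/def2-TZVP//B3LYP-D3(BJ)/def2-SVP the barrier, counted from the reactant at its lowest located minimum, rises by 7.4 kcal/mol; both barriers are in electronic energy in the gas phase.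

Then I take another functional on the original basis set. From B3LYP-D3(BJ)/def2-SVP to PBE0-D3(BJ)/def2-SVP//B3LYP-D3(BJ)/def2-SVP the barrier, counted from the reactant at its lowest located minimum, rises by 3.9 kcal/mol; both barriers are in electronic energy in the gas phase.

One more pair of functional and basis set remains. From B3LYP-D3(BJ)/def2-SVP to ωB97X-D/def2-TZVP//B3LYP-D3(BJ)/def2-SVP the barrier, counted from the reactant at its lowest located minimum, rises by 6.8 kcal/mol; both barriers are in electronic energy in the gas phase.

I have the shifts, so I turn to the barriers themselves, level by level in the same sequence. The barrier in electronic energy above the reactant at its lowest located minimum in the gas phase, always with the saddle point and the minima on both sides as optimised at B3LYP-D3(BJ)/def2-SVP, comes to 23.4 kcal/mol at B3LYP-D3(BJ)/def2-SVP, 29.1 kcal/mol at B3LYP/def2-SVP, 21.7 kcal/mol at B3LYP-D3(BJ)/def2-TZVP, 30.8 kcal/mol at M06-2X/def2-TZVP, 27.3 kcal/mol at PBE0-D3(BJ)/def2-SVP and 30.2 kcal/mol at ωB97X-D/def2-TZVP.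

One quantity remains: the energy of the whole step, product against reactant, again level by level. I start from a -8.8 kcal/mol reaction energy at B3LYP-D3(BJ)/def2-SVP in the gas phase, in electronic energy, between the reactant and the product, each at its lowest located minimum. Beside it stands a -5.0 kcal/mol reaction energy at B3LYP/def2-SVP//B3LYP-D3(BJ)/def2-SVP in the gas phase, in electronic energy, between the reactant and the product, each at its lowest located minimum. Next comes a -10.8 kcal/mol reaction energy at B3LYP-D3(BJ)/def2-TZVP//B3LYP-D3(BJ)/def2-SVP in the gas phase, in electronic energy, between the reactant and the product, each at its lowest located minimum. Then I write down a -8.7 kcal/mol reaction energy at M06-2X/def2-TZVP//B3LYP-D3(BJ)/def2-SVP in the gas phase, in electronic energy, between the reactant and the product, each at its lowest located minimum. After that comes a -8.6 kcal/mol reaction energy at PBE0-D3(BJ)/def2-SVP//B3LYP-D3(BJ)/def2-SVP in the gas phase, in electronic energy, between the reactant and the product, each at its lowest located minimum. The remaining entry is a -10.4 kcal/mol reaction energy at ωB97X-D/def2-TZVP//B3LYP-D3(BJ)/def2-SVP in the gas phase, in electronic energy, between the reactant and the product, each at its lowest located minimum.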